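I start at the reactant end of the path, with two partners on the page. The step as drawn is `C[C:4](C)=[S+:3][O-:7].c1ccc([C:8]#[CH:2])nc1>>C[C:4]1(C)[S:3][O:7][CH:2]=[C:8]1c1ccccn1`. As drawn, from left to right, this step is a 1,3-dipolar cycloaddition of a sulfine (a thiocarbonyl oxide) to an alkyne.

I read the left side. In the sulfine, C4 carries two methyl groups and is double-bonded to S3. S3 carries the positive formal charge. O7, bound to S3, carries the negative one. That gives me a chain of three atoms, C4, S3 and O7, with a carbon at one end and an oxygen at the other.

Now the alkyne. C8 and C2 share the triple bond. C2 carries the hydrogen. C8 carries the pyridine ring, joined through the ring carbon next to the ring nitrogen.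

Now the right side. I trace the new ring: C4, S3, O7, C2, C8, and back to C4. That makes five atoms. Two bonds form, C4-C8 and O7-C2. C4-S3 drops to a single bond. C8-C2 is drawn as a triple bond on the left and as a double bond on the right. The drawing also fixes the orientation. The oxygen end of the chain goes to the carbon with the hydrogen. The carbon end of the chain goes to the carbon with the pyridine ring. So the two methyl groups and the pyridine ring stand on neighbouring ring atoms.

That much I can read off. The rest is open. Where on the path does the transition state lie? How high is the barrier? What does the reaction energy come to? How many stages does the path have? Where does each new bond reach the midpoint of its change?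

I fix my conventions now. What follows is electronic energy at B3LYP-D3(BJ)/def2-SVP in the gas phase wherever nothing else is named, with each barrier counted from the complex of the two partners. By bond order is meant the Wiberg bond order in the IAO basis.

I walk the path from the reactant end. The two contacts to watch are C4-C8 and O7-C2. I look at them near the start of the stretch. At 2% of the stretch of the path in which the bonds change the electronic energy at B3LYP-D3(BJ)/def2-SVP in the gas phase is 10.0 kcal/mol above the complex of the two partners, with C4-C8 at 2.80 Å (bond order 0.04), O7-C2 at 2.35 Å (0.09).

Next I look for the top of the climb. Where does it lie? The transition state lies at 34% of the stretch of the path in which the bonds change. Judged by how far the bond changes have come, the transition state is early.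

How high is it? The climb comes out as a barrier in electronic energy above the complex of the two partners at B3LYP-D3(BJ)/def2-SVP in the gas phase that comes to 20.3 kcal/mol. Next to it I set a barrier in electronic energy above the complex of the two partners at ωB97M-V/def2-TZVP//B3LYP-D3(BJ)/def2-SVP in the gas phase that comes to 28.5 kcal/mol.

I cross the top and look again at C4-C8 and O7-C2, the two contacts of the new ring. At 50% of the stretch of the path in which the bonds change the electronic energy at B3LYP-D3(BJ)/def2-SVP in the gas phase is 13.7 kcal/mol above the complex of the two partners, with C4-C8 at 2.30 Å (bond order 0.44), O7-C2 at 1.65 Å (0.74). The point at 50% of that stretch is not the path's end: its energy stands 65.7 kcal/mol above the minimum at the product end of the path. The step has a -52.0 kcal/mol reaction energy in electronic energy between the minima at the two ends of the path at B3LYP-D3(BJ)/def2-SVP in the gas phase.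

How many stages does the path have? The path has a single stage.

Where does each new bond reach the midpoint of its change? C4-C8 reaches half of its change at 53% of the stretch of the path in which the bonds change. O7-C2 reaches half of its change at 41% of that stretch. The def2-SVP basis is too small for the bonds of oxidised sulfur. With the geometries unchanged, a better level, ωB97M-V/def2-TZVP, gives this step a reaction energy of -42.7 kcal/mol.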